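What can a reader tell from drawings alone? The forecaster could see the structures and the bonds that change; it could see no energy and no length. The step is drawn as `FC(F)(CO[C@](/C=N/O[C@@H](C1CCCCC1)c1ccc(cc1)Oc1ccc2c(n1)cccc2)([O-:9])[NH2+:8]CCC)F.[nH:5]1[c:6](=[O:1])cccc1>>c1cc2c(nc1Oc1ccc([C@H](C3CCCCC3)O/N=C/[C@]([NH:8]CCC)([OH:9])OCC(F)(F)F)cc1)cccc2.c1cc[c:6]([n:5]c1)[OH:1]`. As drawn, the step is a proton relay via 2-pyridone which converts a zwitterionic tetrahedral adduct into the neutral one. In the substrate, N8 carries H8 and a formal positive charge, and O9 carries a formal negative charge. In the pyridone, N5 carries H5, and O1 sits on C6. Two bonds form, O9-H5 and H8-O1, and two break, N8-H8 and N5-H5. Three things have to be known: the height of the barrier, and the lengths of O9-H5 and H8-O1 at the transition state.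

The forecaster reasoned that a bare alkoxide beside an ammonium centre would be very costly in the gas phase. It reasoned that neutralising this charge separation should meet few obstacles. The only real costs should be a reorganisation that tightens the ring of the partners and the temporary loss of ring amide character in the hydroxypyridine form. For the lengths, the forecaster reasoned that O9 would be so basic that it would lead by pulling H5 off N5. O9-H5 should then be short at the saddle point, close to a stretched hydroxyl bond. The forecaster pictured the pyridone becoming anion-like at O1 and N5, and it reasoned that this would drive the transfer of H8. H8 should then be in flight between N8 and O1, with the forming H8-O1 bond the longer of the two.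

Now the calculation. The origin of both geometries and energies is OrbMol v2, a neural network potential. Gas-phase electronic energy is meant, counted from the minimum at the start of the path; at the start of the path the molecules lie together as a single complex.

How large is the barrier? The step has a barrier that comes to 6.0 kcal/mol. The blind guess of 3.0 kcal/mol for the barrier proved 3.0 kcal/mol too low. And the energy of the step as a whole? The optimised structures give a -1.8 kcal/mol reaction energy from the first minimum to the last, with the products together as one complex. The barrier starts from one conformer and arrangement of the partners, and a lower one is not ruled out.

What does the saddle point look like? Begin with the two bonds that break. The reactant shows an N8-H8 length of 1.05 Å at the path's reactant end and an N5-H5 distance of 1.05 Å at the path's reactant end. At the saddle point, N8-H8 in the transition state, 1.14 Å, is shorter than N5-H5, 1.37 Å. What do such lengths mean as bonding? Bond orders are of Wiberg's kind, from GFN2-xTB. On that measure the saddle point has an N8-H8 bond order of 0.62 at the saddle and an N5-H5 bond order of 0.35. The carbonyl bond of the pyridone belongs in this picture too, with an O1-C6 bond order of 1.38.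

Next, the new bond at O9. The optimised transition state has O9-H5 measuring 1.14 Å in the transition state. The guess of 1.12 Å for O9-H5 came out 0.02 Å too short. Its bonding there comes to an O9-H5 bond order of 0.52. The product has an O9-H5 distance of 1.00 Å at the end of the path.

What of the new bond at O1? The product has an H8-O1 distance of 1.00 Å at the path's end. The transition state shows an H8-O1 bond order of 0.25 in the transition state and an H8-O1 distance of 1.41 Å in the transition state. The guess of 1.30 Å for H8-O1 proved 0.11 Å too short. The potential approximates ωB97M-V/def2-TZVPD. A correction fitted to DFT on steps of this kind lowered the energy of the saddle point by three tenths of a kcal/mol. Electronic energies contain no zero-point energy, and a hydrogen moves in this step.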